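In `COC(=O)c1ccc([C@@H:8]2[CH:1]=[CH:5][CH2:10][CH:11]=[CH:2]2)cc1` the ring carbon C8 carries one hydrogen, H8, and a benzene ring whose opposite position holds the ester group. The neighbours of C8 in its ring, C1 and C2, are alkene carbons: C1 is double-bonded to C5, and C2 is double-bonded to C11. C5 and C11 are both joined to C10, a methylene carbon with H10 as one of its two hydrogens. The carbon ring as drawn has six members and two double bonds. C8 and C10 stand opposite each other in that ring, each of them saturated, and each of them separating the two double bonds. The ester group lies on the other ring, and none of its atoms bears a label.

The step as drawn is `COC(=O)c1ccc([C@@H:8]2[CH:1]=[CH:5][CH2:10][CH:11]=[CH:2]2)cc1>>COC(=O)c1ccc(-[c:8]2[cH:1][cH:5][cH:10][cH:11][cH:2]2)cc1.[H][H]`. Reading across the arrow, the carbon ring of the reactant becomes a second benzene ring, the ester group stays in place, and the product `COC(=O)c1ccc(-[c:8]2[cH:1][cH:5][cH:10][cH:11][cH:2]2)cc1` is a biaryl. H8 and H10 leave as dihydrogen, `[H][H]`. Two bonds break and one forms: H8-C8 breaks, C10-H10 breaks, and H8-H10 forms. The new bond joins two hydrogens that stand on opposite carbons of the ring in the reactant. All six ring carbons stay joined to the same neighbours, and C8 keeps its bond to the ring with the ester group. C10 keeps its remaining hydrogen and ends as a benzene ring carbon. How high does the saddle point of this step lie?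

Each number in a solvent rests on single points at the gas-phase geometries, in electronic energy at B3LYP-D3(BJ)/def2-SVP, and is set against the gas phase; the barrier is counted from the minimum at the reactant end of the path; up to 0.5 kcal/mol counts as about the same. The calculation finds a barrier of 45.2 kcal/mol in the gas phase. For acetonitrile, the conductor-like model lowers the barrier by 0.3 kcal/mol; SMD leaves it unchanged to the tenth of a kcal/mol: both count as about the same as in the gas phase. For toluene, the conductor-like model lowers the barrier by 0.1 kcal/mol; SMD raises it by 0.1 kcal/mol: both count as about the same as in the gas phase. Between the two solvents in the conductor-like model the barrier differs by 0.2 kcal/mol, which counts as about the same. Charges are IAO charges. The named atoms are the ring carbons C8, C1, C5, C10, C11 and C2, with H8 on C8 and H10 on C10; at them H8-C8 and C10-H10 break, H8-H10 forms, C8-C1, C8-C2, C5-C10 and C10-C11 gain double-bond character, and C1-C5 and C11-C2 fall in bond order. The named atoms bear 0.34 e less charge, whatever its sign, at the transition state than at the reactant end of the path. Of every 100 steps computed alike whose named atoms bear over 0.10 e less charge, signs aside, at the transition state, acetonitrile in the conductor-like model lowers the barrier in 31, leaves it about the same in 36 and raises it in 33: this step is one of the 36 with about the same barrier; in SMD acetonitrile leaves this step's barrier about the same.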